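Student: How high is the barrier when this cyanate changes into the isocyanate, and which bond moves first?

Tutor: Start with the drawing: `C[C:9](C)(/[CH:7]=[CH:6]/c1ccccc1F)[O:8][C:4]#[N:5]>>C[C:9](C)=[CH:7][C@H:6](c1ccccc1F)[N:5]=[C:4]=[O:8]`. C9 carries two methyl groups and is also bonded to O8 and C7, so it is a tertiary carbon. O8 links C9 to C4, and C4 and N5 make up the cyano group. C7 stands next to C9 and is double-bonded to C6. C6 carries a phenyl ring with a fluorine beside the point of attachment. As drawn, from left to right, this step is a [3,3]-sigmatropic rearrangement of an allylic cyanate or thiocyanate to an isocyanate or isothiocyanate. In this step N5-C6 forms and O8-C9 breaks. C9-C7 rises to a double bond, C7-C6 drops to a single bond, C4-N5 drops from a triple to a double bond, and C4-O8 rises to a double bond.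

Here is what a forecaster would expect from the structures alone. The forecaster pictured one saddle point with no intermediate, and it concluded that the path would run in one stage. The forecaster reasoned that the tertiary C9 could carry positive charge as O8-C9 lengthened. It thought that the cyanate oxygen would be a willing leaving partner. It argued that forming N5-C6 would cost some conjugation with the ring at C6. It concluded that cleavage of O8-C9 should run ahead of formation of N5-C6. The forecaster reasoned that the step should be strongly downhill because an isocyanate should be much more stable than a cyanate. It expected that such a step would have an early transition state. The forecaster reasoned that the tertiary carbon should make this step facile, and it guessed a figure for the barrier.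

Now follow the path from the reactant end. What follows is electronic energy at B3LYP-D3(BJ)/def2-SVP in the gas phase, with each barrier counted from the minimum at the reactant end of the path, wherever nothing else is named. By bond order is meant the Wiberg bond order in the IAO basis. The blind forecast that the path would run in one stage holds: the path has a single stage.

Where on the path does the transition state lie? The transition state comes at 32% of the stretch of the path in which the bonds change. The blind forecast that the transition state would be early does not hold: the two forming and breaking bonds have made 40% of their change in bond order at the transition state, on average: by that measure (under 40% early, over 60% late) it is central; where it lies on the way, in per cent of the stretch, is another measure.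

Over this saddle point the calculation finds a barrier that comes to 15.3 kcal/mol above the minimum at the reactant end of the path, in electronic energy at ωB97M-V/def2-TZVP//B3LYP-D3(BJ)/def2-SVP in the gas phase. Alongside it stands a barrier that comes to 9.2 kcal/mol above the minimum at the reactant end of the path, in electronic energy at B3LYP-D3(BJ)/def2-SVP in the gas phase. The blind forecast of 21.0 kcal/mol for the barrier in electronic energy above the minimum at the reactant end of the path at B3LYP-D3(BJ)/def2-SVP in the gas phase came out 11.8 kcal/mol too high.

The two bonds to watch are N5-C6 and O8-C9: at 50% of the stretch of the path in which the bonds change, the electronic energy at B3LYP-D3(BJ)/def2-SVP in the gas phase is 8.0 kcal/mol above the minimum at the reactant end of the path, with N5-C6 at 2.37 Å (bond order 0.23), O8-C9 at 2.40 Å (0.12).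

Do N5-C6 and O8-C9 change together? The blind forecast that O8-C9 would change before N5-C6 along the path holds: along the path N5-C6 lags behind O8-C9. O8-C9 has made half of its change by 20% of the stretch of the path in which the bonds change, and N5-C6 has made half of its change by 72% of that stretch.

Staying with the same two bonds, at 99% of the stretch of the path in which the bonds change, the electronic energy at B3LYP-D3(BJ)/def2-SVP in the gas phase is 12.3 kcal/mol below the minimum at the reactant end of the path, with N5-C6 at 1.53 Å (bond order 0.87), O8-C9 at 2.88 Å (0.00).

The path goes on beyond the point at 99% of that stretch: the energy there is still 12.7 kcal/mol above the minimum at the product end of the path. The step has a reaction energy of -25.0 kcal/mol between the minima at the two ends of the path, in electronic energy at B3LYP-D3(BJ)/def2-SVP in the gas phase.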